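Start with what hangs on the atoms that react. In the furan `COc1ccoc1`, labelled `CO[c:9]1[cH:6][cH:8]o[cH:5]1`, the methoxy group sits on C9, a ring carbon bonded to C5 on one side and to C6 on the other. C5 and C8 are the two ring carbons bonded to the ring oxygen, and each carries one hydrogen. So C5 has the methoxy-bearing carbon right beside it, while the neighbour of C8 is C6, a ring carbon with one hydrogen on it. The partner is propanal, `CCC=O`, labelled `CC[CH:2]=[O:3]`. C2 is its carbonyl carbon, with an ethyl group and one hydrogen on it, and O3 is its carbonyl oxygen.

The aldehyde adds across the two ring carbons C8 and C5 in the one step drawn: the new bond C8-C2 forms, and the new bond C5-O3 forms. Inside the furan ring, C8-C6 drops to a single bond, C9-C5 drops to a single bond, and C6-C9 rises to a double bond. In the aldehyde, C2-O3 drops to a single bond.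

The product `CC[C@@H]1O[C@@H]2O[C@H]1C=C2OC`, labelled `CC[C@H:2]1[C@H:8]2O[C@H:5]([C:9](OC)=[CH:6]2)[O:3]1`, is a bicycle of seven ring atoms. C8 and C5 are its bridgeheads, each with its hydrogen, and three bridges join them: the old ring oxygen, the pair C6 and C9, and the pair C2 and O3. The methoxy group stays on C9, in the bridge that holds the alkene. The ethyl group stays on C2, in the new bridge, and C2 keeps its hydrogen. C5 now has two oxygens on it, the old ring oxygen and O3, and C8 has the old ring oxygen alone.

At the transition state the reacting atoms form a ring of six atoms, on the exo path.

For this reaction's class there is a card, counted over 32 reactions that we computed ourselves; as drawn, each is a hetero-Diels-Alder reaction of a diene with a heterodienophile, and each has a path that joins its two ends; all of them are computed here along the path that takes the exo approach, and pair a furan with an aliphatic aldehyde. A barrier counts from the separated molecules; all energies are electronic, at ωB97M-V/def2-TZVP//B3LYP-D3(BJ)/def2-SVP in the gas phase. Eight of ten barriers of the card lie between 15.7 kcal/mol and 29.3 kcal/mol; the median is 26.4 kcal/mol. As an estimate for a member left out, the median of the others has a mean absolute error of 4.7 kcal/mol; for 38% of the members it lies within two kcal/mol. Left out in its turn, this reaction is given 26.3 kcal/mol. Calculated, the barrier is 27.1 kcal/mol. This barrier lies inside the span in which eight of ten of the card's barriers lie. The estimate is 0.8 kcal/mol too low; this miss is smaller than the card's mean error, 4.7 kcal/mol. At the saddle point, for C8-C2 the card's middle eight tenths run from 1.82 Å to 1.96 Å, the card's estimate is 1.86 Å, the calculated length 1.88 Å; for C5-O3 the card's middle eight tenths run from 1.90 Å to 2.10 Å, the card's estimate is 2.01 Å, the calculated length 2.02 Å. By how far its bonds have changed, this is a central transition state.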